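Question: for the step `C[C@@H:2]1[CH:7]=[C:5](c2cccc(F)c2)[CH2:9][N:8]=[N:3]1>>C/[CH:2]=[CH:7]/[C:5](c1cccc(F)c1)=[CH2:9].[N:8]#[N:3]`, how high is the barrier, how long are the two breaking bonds at the transition state, and what does that transition state look like?

A forecaster working blind had the structures, the bonds that change, the level of theory and the medium in view, and it had none of the calculated numbers. What the structures show comes first. The reactant is a six-membered ring. Its ring atoms run C2, C7, C5, C9, N8, N3. C2 carries a methyl group and is bonded to N3, C5 carries the fluorophenyl group, C9 is a methylene, and N8 and N3 are joined by a double bond. C7 and C5 share the carbon-carbon double bond of the ring. On the right of the arrow stand dinitrogen and an open chain of the same four ring carbons. C2-N3 and C9-N8 break, C2-C7 and C5-C9 rise to double bonds, C7-C5 drops to a single bond, and N8-N3 rises to a triple bond.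

The step drawn here, read from left to right, is a retro-Diels-Alder loss of dinitrogen from a 3,6-dihydropyridazine to a diene.

The forecaster reasoned that dinitrogen would be an exceptionally stable leaving fragment and that the diene would gain conjugation with the fluorophenyl ring on C5. Such a driving force should place the transition state early, and the two carbon-nitrogen bonds should be stretched but still far from severed. The forecaster thought that the preformed nitrogen-nitrogen double bond would lower the barrier. The forecaster judged that partial radical or positive character would find better stabilisation at the methyl-bearing C2 than at the methylene C9. It expected C2-N3 to be the longer of the two at the transition state and C9-N8 to lag somewhat behind.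

Now the calculation. For every energy from here on, energies are given in electronic energy at ωB97M-V/def2-TZVP//B3LYP-D3(BJ)/def2-SVP in the gas phase, unless something else is named, and a barrier is counted from the minimum at the reactant end of the path. Across the whole step the calculation arrives at a reaction energy in electronic energy between the minima at the two ends of the path at ωB97M-V/def2-TZVP//B3LYP-D3(BJ)/def2-SVP in the gas phase that comes to -35.5 kcal/mol. The climb to the transition state comes out as a barrier of 12.3 kcal/mol in electronic energy above the minimum at the reactant end of the path at ωB97M-V/def2-TZVP//B3LYP-D3(BJ)/def2-SVP in the gas phase. The blind forecast of 28.0 kcal/mol for the barrier in electronic energy above the minimum at the reactant end of the path at ωB97M-V/def2-TZVP//B3LYP-D3(BJ)/def2-SVP in the gas phase lies 15.7 kcal/mol over the calculated value.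

Next comes the geometry along the path. Along the path the bonds change in one stage. The two bonds that break are the place to look. The optimised reactant has C2-N3 at 1.52 Å at the reactant end of the path, and the path then arrives at C2-N3 at 1.90 Å at the transition state. The forecast of 2.15 Å for C2-N3 is 0.25 Å longer than the calculated value. On the methylene side of the ring the optimised reactant has C9-N8 at 1.50 Å at the reactant end of the path, and the path then arrives at C9-N8 at 1.76 Å at the transition state. The forecast of 2.03 Å for C9-N8 is 0.27 Å longer than the calculated value.

How far have the bonds come by that point? On this question, bond orders are Wiberg bond orders in the IAO basis and charges are IAO charges, at B3LYP-D3(BJ)/def2-SVP. The saddle point has C2-N3 with a bond order of 0.53 at the transition state and C9-N8 with a bond order of 0.64. In the carbon chain it has C2-C7 with a bond order of 1.30, C5-C9 with a bond order of 1.22 and C7-C5 with a bond order of 1.51. Between the two nitrogens it has N8-N3 with a bond order of 2.34. C2-N3 stands at 42% of its change in bond order, and C9-N8 stands at 33% of its change in bond order. On average the two breaking bonds stand at 38% of their change in bond order. The blind forecast that the transition state would be early holds: this is an early transition state.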